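Note to self, on this step. Bonds to make and break, read from the labels: `C[c:6]1[n:1][cH:2][cH:11][n:9][n:4]1.COC(=O)[C:8](CO)=[CH2:3]>>COC(=O)[C@:8]1(CO)[C@:6]2(C)[N:1]=[CH:2][C@@H:11]([N:9]=[N:4]2)[CH2:3]1`. The step drawn here, read from left to right, is a Diels-Alder reaction of an azine with an alkene. Two bonds form, C6-C8 and C11-C3, and nothing breaks as drawn. The azine is `C[c:6]1[n:1][cH:2][cH:11][n:9][n:4]1`, a triazine: a six-membered ring of three carbons and three nitrogens. Its ring atoms run C6, N1, C2, C11, N9, N4 and back to C6. C6 carries a methyl group and is bonded to N1 and N4 in the ring. C11 carries one hydrogen and is bonded to C2 and N9 in the ring. The alkene is `[CH2:3]=[C:8](CO)C(=O)OC`, with its double bond between C8 and C3. C8 carries a methyl ester group and a hydroxymethyl group, and C3 is a terminal methylene carbon with two hydrogens. The product is `COC(=O)[C@@:8]1(CO)[CH2:3][C@H:11]2[CH:2]=[N:1][C@:6]1(C)[N:4]=[N:9]2`, a single bicyclic molecule. C6 and C11 are its bridgeheads, joined by three bridges of two atoms each: N1 and C2, N4 and N9, C8 and C3. On the alkene side, C8-C3 drops to a single bond. In the old ring, C6-N1 drops to a single bond, C6-N4 drops to a single bond, C2-C11 drops to a single bond and N9-C11 drops to a single bond. N1-C2 rises to a double bond, and N4-N9 rises to a double bond. C6 ends up with four single bonds, to the methyl carbon, N1, N4 and C8. C8 also has four single bonds, to the ester carbon, the hydroxymethyl carbon, C6 and C3. C11 is bonded to its hydrogen, C2, N9 and C3. The energies are electronic, in the gas phase; a reaction energy is the difference between the separate, relaxed molecules of the two sides; the geometries come from B3LYP-D3(BJ)/def2-SVP and stay the same at both levels. The reaction energy of this step is -0.2 kcal/mol at B3LYP/def2-SVP, -12.8 kcal/mol at B3LYP-D3(BJ)/def2-SVP; the shift is -12.6 kcal/mol. In this class, with 586 steps counted, the shift has a median of -10.4 kcal/mol, eight of ten from -12.3 kcal/mol to -8.6 kcal/mol; this step, one of those counted, lies under that span. With a further step of this class in hand, take 10.4 kcal/mol off its reaction energy at B3LYP/def2-SVP to estimate the one at B3LYP-D3(BJ)/def2-SVP; 1.9 kcal/mol is the margin, as far as that span reaches from the median; the margin is on the shift between the two levels alone, not on how accurate either level is. Applied to this step, the rule turns -0.2 kcal/mol into -10.6 kcal/mol (less 10.4 kcal/mol), where B3LYP-D3(BJ)/def2-SVP gives -12.8 kcal/mol; the difference, 2.2 kcal/mol, is outside the margin.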